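`O=[N+]([O-])c1cccc([C@H:1]2[CH:9]=[CH:5][CH2:7][C:6](=O)[O:3]2)c1`

One group is all that separates our two structures: the group on C1 is 3-nitrophenyl in `O=C1CC=C[C@H](c2cccc([N+](=O)[O-])c2)O1` and cyclopentyl in `O=C1CC=C[C@H](C2CCCC2)O1`. The rest of each molecule is the same six-membered ring, with a carbonyl group and one carbon-carbon double bond in it.

Let us write the step out for both, `O=[N+]([O-])c1cccc([C@H:1]2[CH:9]=[CH:5][CH2:7][C:6](=O)[O:3]2)c1>>O=[C:6]=[O:3].O=[N+]([O-])c1cccc(/[CH:1]=[CH:9]\[CH:5]=[CH2:7])c1` and `O=[C:6]1[CH2:7][CH:5]=[CH:9][C@H:1](C2CCCC2)[O:3]1>>O=[C:6]=[O:3].C1CCC(/[CH:1]=[CH:9]\[CH:5]=[CH2:7])C1`. Reading across the arrow, C1-O3 breaks and C7-C6 breaks. Carbon dioxide leaves the ring, and a diene stays behind that carries the varied group at its end. Within the carbon chain, C9-C1 rises to a double bond, C7-C5 rises to a double bond, and C5-C9 drops to a single bond; in the departing carbon dioxide, O3-C6 rises to a double bond. The varied group therefore stands directly on a reacting atom: C1 is an atom at which a bond breaks.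

That gives us our questions. What does the swap do to the barrier? At the saddle point, which of the two breaking bonds has come further in each member? What charge does C1 carry there? And where does each step end?

One convention before we write a number: energies are given in electronic energy at ωB97M-V/def2-TZVP//B3LYP-D3(BJ)/def2-SVP in the gas phase, unless something else is named, and a barrier is counted from the reactant at its lowest located minimum. In the calculation, from the cyclopentyl member to the 3-nitrophenyl member the barrier in electronic energy above the reactant at its lowest located minimum at ωB97M-V/def2-TZVP//B3LYP-D3(BJ)/def2-SVP in the gas phase goes down by 3.6 kcal/mol, from 49.7 kcal/mol to 46.1 kcal/mol.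

Now we go to the two saddle points and take the bonds one at a time. For the language we use here, by bond order is meant the Wiberg bond order in the IAO basis, by charge the IAO charge, at B3LYP-D3(BJ)/def2-SVP. The varied group stands on C1, and the bond broken at that atom is C1-O3, so we set that bond against C7-C6, the one at the far side of the ring. C1-O3 is further along than C7-C6 at the transition state of the 3-nitrophenyl member, and C1-O3 is further along than C7-C6 at the transition state of the cyclopentyl member.

Where along the path do the two saddle points stand? In the calculation, the transition state is central in both members.

Next we look at the overall progress of the breaking bonds, the charges on three of the reacting atoms, and how evenly the bonds change. The two members are about the same in the mean share of their change in bond order that the two breaking bonds have made, the charge on C7, the charge on O3, the charge on C6 and the synchronicity, all at the transition state.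

That leaves C1 itself, the atom that bears the varied group. The charge on C1 at the transition state of the cyclopentyl member, 0.07 e, is more positive than that at the transition state of the 3-nitrophenyl member, 0.04 e.

Now we follow each step to its end, with carbon dioxide and the diene apart from one another. The reaction energy in electronic energy between the separate, relaxed molecules of the two sides at ωB97M-V/def2-TZVP//B3LYP-D3(BJ)/def2-SVP in the gas phase for the cyclopentyl member, 4.9 kcal/mol, is higher than that for the 3-nitrophenyl member, 0.6 kcal/mol.

We finish with the two barriers once again: the barrier in electronic energy above the reactant at its lowest located minimum at B3LYP-D3(BJ)/def2-SVP in the gas phase for the cyclopentyl member, 43.4 kcal/mol, is higher than that for the 3-nitrophenyl member, 38.5 kcal/mol.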